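Question: how high is the barrier of this step at each level of theory, and how far does each value stand from the barrier at the level of the geometry?

In `OC[c:6]1nc[cH:2][n:9][n:1]1` the ring carbon C6 carries the hydroxymethyl group, C2 carries a hydrogen, and the adjacent ring nitrogens N1 and N9 link these two carbons. In `CC(=O)OCC[C:7]#[CH:8]` the alkyne carbon C7 carries the two-carbon chain that ends in the ester group, and C8 carries a hydrogen. As drawn, the step is `OC[c:6]1nc[cH:2][n:9][n:1]1.CC(=O)OCC[C:7]#[CH:8]>>CC(=O)OCC[c:7]1[c:6](CO)nc[cH:2][cH:8]1.[N:9]#[N:1]`. C6-C7 and C2-C8 are the new bonds, C6-N1 and N9-C2 break, and N1 and N9 end up in `N#N`. In `CC(=O)OCC[c:7]1[cH:8][cH:2]cn[c:6]1CO` the hydroxymethyl group on C6 and the chain on C7 stand on neighbouring ring atoms.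

As drawn, from left to right, this step is a Diels-Alder reaction of a triazine or pyridazine with an alkyne in which dinitrogen leaves in the same kinetic step. From the saddle point the path followed at this level leads down to the aromatic ring and dinitrogen and passes the bicyclic adduct's geometry without stopping at a minimum.

The saddle point and the minima on both sides were optimised at B3LYP-D3(BJ)/def2-SVP, and every other level is a single point on those geometries. What barrier does each level give for this saddle point? What reaction energy does each give? And how far from the reference does each barrier stand?

One convention comes ahead of the energies: unless something else is named, an energy here is an electronic energy at B3LYP-D3(BJ)/def2-SVP in the gas phase and a barrier is counted from the separated molecules. The reference barrier is a 13.7 kcal/mol barrier above the separated molecules, in electronic energy at B3LYP-D3(BJ)/def2-SVP in the gas phase. One single point on these structures yields a 26.5 kcal/mol barrier above the separated molecules, in electronic energy at B3LYP/6-31G(d)//B3LYP-D3(BJ)/def2-SVP in the gas phase. A second yields a 26.7 kcal/mol barrier above the separated molecules, in electronic energy at B3LYP/def2-SVP//B3LYP-D3(BJ)/def2-SVP in the gas phase. The third gives a 21.6 kcal/mol barrier above the separated molecules, in electronic energy at ωB97X-D/6-311+G(d,p)//B3LYP-D3(BJ)/def2-SVP in the gas phase. The fourth gives a 24.1 kcal/mol barrier above the separated molecules, in electronic energy at ωB97X-D/def2-TZVP//B3LYP-D3(BJ)/def2-SVP in the gas phase. The remaining single point yields a 21.4 kcal/mol barrier above the separated molecules, in electronic energy at ωB97M-V/def2-TZVP//B3LYP-D3(BJ)/def2-SVP in the gas phase.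

What energy separates the two sides of the step? The reference is a reaction energy that comes to -102.9 kcal/mol between the separate, relaxed molecules of the two sides, in electronic energy at B3LYP-D3(BJ)/def2-SVP in the gas phase. In the same order, the single points give a reaction energy that comes to -94.4 kcal/mol between the separate, relaxed molecules of the two sides, in electronic energy at B3LYP/6-31G(d)//B3LYP-D3(BJ)/def2-SVP in the gas phase, and then a reaction energy that comes to -94.9 kcal/mol between the separate, relaxed molecules of the two sides, in electronic energy at B3LYP/def2-SVP//B3LYP-D3(BJ)/def2-SVP in the gas phase. Next stand a reaction energy that comes to -101.4 kcal/mol between the separate, relaxed molecules of the two sides, in electronic energy at ωB97X-D/6-311+G(d,p)//B3LYP-D3(BJ)/def2-SVP in the gas phase and a reaction energy that comes to -100.8 kcal/mol between the separate, relaxed molecules of the two sides, in electronic energy at ωB97X-D/def2-TZVP//B3LYP-D3(BJ)/def2-SVP in the gas phase. The remaining single point gives a reaction energy that comes to -101.7 kcal/mol between the separate, relaxed molecules of the two sides, in electronic energy at ωB97M-V/def2-TZVP//B3LYP-D3(BJ)/def2-SVP in the gas phase.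

Now the shifts of the barrier, level by level, in that same order. For the first single point, with B3LYP-D3(BJ)/def2-SVP as the reference, B3LYP/6-31G(d)//B3LYP-D3(BJ)/def2-SVP gives a barrier, counted from the separated molecules, that is 12.8 kcal/mol higher, in electronic energy in the gas phase. For the second, with B3LYP-D3(BJ)/def2-SVP as the reference, B3LYP/def2-SVP//B3LYP-D3(BJ)/def2-SVP gives a barrier, counted from the separated molecules, that is 13.0 kcal/mol higher, in electronic energy in the gas phase. For the third, with B3LYP-D3(BJ)/def2-SVP as the reference, ωB97X-D/6-311+G(d,p)//B3LYP-D3(BJ)/def2-SVP gives a barrier, counted from the separated molecules, that is 7.9 kcal/mol higher, in electronic energy in the gas phase. For the fourth, with B3LYP-D3(BJ)/def2-SVP as the reference, ωB97X-D/def2-TZVP//B3LYP-D3(BJ)/def2-SVP gives a barrier, counted from the separated molecules, that is 10.4 kcal/mol higher, in electronic energy in the gas phase. For the fifth, with B3LYP-D3(BJ)/def2-SVP as the reference, ωB97M-V/def2-TZVP//B3LYP-D3(BJ)/def2-SVP gives a barrier, counted from the separated molecules, that is 7.7 kcal/mol higher, in electronic energy in the gas phase.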